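In `[CH:8]#[N+:6][NH-:9].C[C:1]#[C:2]CO>>C[c:1]1[nH:9][n:6][cH:8][c:2]1CO`, the reacting atoms carry these groups as drawn: C8 and N9 each bear one hydrogen, C1 bears a methyl group, and C2 bears a hydroxymethyl group. As drawn, from left to right, this step is a 1,3-dipolar cycloaddition of a nitrile imine to an alkyne. The nitrile imine `[CH:8]#[N+:6][NH-:9]` is a chain of three heavy atoms, C8, N6 and N9, with a triple bond between C8 and N6, a formal positive charge on N6 and a formal negative charge on N9. The alkyne `C[C:1]#[C:2]CO` has its triple bond between C1 and C2. The product `C[c:1]1[nH:9][n:6][cH:8][c:2]1CO` is a pyrazole with no formal charges, its ring of five atoms running C1, N9, N6, C8, C2. No bond between labelled atoms is gone: C8-N6 and C2-C1 are each drawn as double bonds in this ring. Two bonds are new, C8-C2 and N9-C1. Each reaction energy is taken between the separate, relaxed molecules of the two sides; electronic energies in the gas phase are used throughout; both levels are run on one set of geometries, from B3LYP-D3(BJ)/def2-SVP. The reaction energy of this step is -109.6 kcal/mol at B3LYP-D3(BJ)/def2-SVP, -100.6 kcal/mol at B3LYP-D3(BJ)/def2-TZVP, a shift of +9.0 kcal/mol. Among the 384 steps counted for this class, the shift has a median of +8.7 kcal/mol, eight of ten from +7.9 kcal/mol to +10.2 kcal/mol; among those counted, this step lies inside that span. With a further step of this class in hand, the class's rule gives that step's reaction energy at B3LYP-D3(BJ)/def2-TZVP as the one at B3LYP-D3(BJ)/def2-SVP plus 8.7 kcal/mol, give or take 1.5 kcal/mol, as far as that span reaches from the median; such a margin covers the move from one level to the other and says nothing of the error left at the second. Worked on this step, -109.6 kcal/mol plus 8.7 kcal/mol makes -100.9 kcal/mol; at B3LYP-D3(BJ)/def2-TZVP the calculation gives -100.6 kcal/mol; the difference, 0.3 kcal/mol, is inside the margin.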